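In `[CH:8]#[N+:7][S-:3].CCO[C:2]1=[CH:4]CCC1>>CCO[C@@:2]12CCC[C@@H:4]1[CH:8]=[N:7][S:3]2`, the ethoxy group sits on C2, one end of the ring double bond C4-C2, and C4 carries one hydrogen and a ring methylene group. The other partner is a chain of three atoms: C8 carries one hydrogen, N7 in the middle bears a formal positive charge, and S3 at the end bears a formal negative charge. Two bonds form, C8-C4 and S3-C2, C8-N7 drops from a triple to a double bond, and C4-C2 drops to a single bond. The product `CCO[C@@]12CCC[C@@H]1C=NS2` holds two fused rings of five atoms. As drawn, from left to right, this step is a 1,3-dipolar cycloaddition of a nitrile sulfide to an alkene.

How high is the saddle point of this step, and does its height stay one number when the kind of energy or the starting point of the count changes? Unless something else is named, an energy here is an electronic energy at ωB97M-V/def2-TZVP on geometries from B3LYP-D3(BJ)/def2-SVP in the gas phase, and a barrier is counted from the separated molecules. The step has an 8.3 kcal/mol barrier in electronic energy above the separated molecules at ωB97M-V/def2-TZVP//B3LYP-D3(BJ)/def2-SVP in the gas phase. The next kind of energy brings a 9.6 kcal/mol barrier in electronic energy with zero-point energy above the separated molecules at ωB97M-V/def2-TZVP//B3LYP-D3(BJ)/def2-SVP in the gas phase. Enthalpy comes next, with an 8.9 kcal/mol barrier in enthalpy above the separated molecules at ωB97M-V/def2-TZVP//B3LYP-D3(BJ)/def2-SVP in the gas phase. The free energy stands at a 20.6 kcal/mol barrier in free energy (harmonic, 1 atm) above the separated molecules at ωB97M-V/def2-TZVP//B3LYP-D3(BJ)/def2-SVP in the gas phase. The treatment of low modes is the next setting. In the scheme after Grimme, the entropy of each vibration lies between that of a harmonic oscillator and that of a free rotor, the softer the vibration the closer to the rotor, while zero-point energy and enthalpy stay harmonic. That treatment gives a 21.1 kcal/mol barrier in free energy (low modes after Grimme, 1 atm) above the separated molecules at ωB97M-V/def2-TZVP//B3LYP-D3(BJ)/def2-SVP in the gas phase. A change of standard state brings an 18.7 kcal/mol barrier in free energy (harmonic, 1 M) above the separated molecules at ωB97M-V/def2-TZVP//B3LYP-D3(BJ)/def2-SVP in the gas phase. The low modes after Grimme on that state come to a 19.2 kcal/mol barrier in free energy (low modes after Grimme, 1 M) above the separated molecules at ωB97M-V/def2-TZVP//B3LYP-D3(BJ)/def2-SVP in the gas phase.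

Up to this point the count has started from the separated molecules. The two partners also form a complex at the reactant end of the path, and that minimum is a starting point of its own. Counted from it, the step has an 11.3 kcal/mol barrier in electronic energy above the complex of the two partners at ωB97M-V/def2-TZVP//B3LYP-D3(BJ)/def2-SVP in the gas phase. In free energy the same zero gives a 14.7 kcal/mol barrier in free energy (harmonic, 1 atm) above the complex of the two partners at ωB97M-V/def2-TZVP//B3LYP-D3(BJ)/def2-SVP in the gas phase. With low modes after Grimme, the same zero gives a 13.5 kcal/mol barrier in free energy (low modes after Grimme, 1 atm) above the complex of the two partners at ωB97M-V/def2-TZVP//B3LYP-D3(BJ)/def2-SVP in the gas phase. How far apart do the two zeros lie? Counted from the complex of the two partners the barrier in electronic energy at B3LYP-D3(BJ)/def2-SVP in the gas phase is 4.9 kcal/mol higher than counted from the separated molecules. Keep basis-set superposition in mind: with a double-zeta basis, partners that sit close use each other's basis functions, so the complex and the saddle point both come out a few kcal/mol too low relative to the separated molecules.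

The step has a -39.9 kcal/mol reaction energy in electronic energy between the minima at the two ends of the path at B3LYP-D3(BJ)/def2-SVP in the gas phase. It closes with a -48.6 kcal/mol reaction energy in electronic energy between the minima at the two ends of the path at ωB97M-V/def2-TZVP//B3LYP-D3(BJ)/def2-SVP in the gas phase.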